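`CCC(=O)[N-:5][N+:3](C)=[CH2:2].c1cc([C:6]#[CH:9])co1>>CCC(=O)[N:5]1[N:3](C)[CH2:2][CH:9]=[C:6]1c1ccoc1`

`CCC(=O)[N-:5][N+:3](C)=[CH2:2].N#CC[C:6]#[CH:9]>>CCC(=O)[N:5]1[N:3](C)[CH2:2][CH:9]=[C:6]1CC#N`

The two reactions shown share their class: either one, taken from left to right as drawn, is a 1,3-dipolar cycloaddition of an azomethine imine to an alkyne.

The 3-furyl member and the cyanomethyl member have the same azomethine imine on the left-hand side: its chain runs from the methylene carbon C2 through N3, which bears a methyl group, to N5, which bears a propanoyl group. C2 and N3 are joined by a double bond, N3 carries a positive formal charge and N5 a negative one. Beside it stands a terminal alkyne, with C9 as the end that bears hydrogen and C6 as the inner alkyne carbon. The right-hand side of each member is one uncharged molecule built on a five-membered ring. The ring runs N5, N3, C2, C9, C6 and back to N5. Two bonds are new there: C2-C9 and N5-C6. C2-N3 drops to a single bond, C9-C6 drops from a triple to a double bond, and the formal charges on N3 and N5 are gone. No bond is gone outright.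

The one group that is changed stands on C6, an atom whose bonds change, on each side of the reaction. On the right-hand side, C6 is the ring atom bonded to N5 and C9. In the 3-furyl member the group is a furan ring, attached directly to C6 through a ring carbon. In the cyanomethyl member it is a methylene carbon attached directly to C6 and bearing a cyano group.

Structures are not part of the comparison: reactants and products are those of B3LYP-D3(BJ)/def2-SVP, and so are the harmonic frequencies; a reaction energy is, for both members, the difference between the separate, relaxed molecules of the two sides, left-hand side subtracted from right-hand side; neither the level nor the medium changes: each number is a reaction energy at B3LYP-D3(BJ)/def2-SVP in the gas phase; lower means more negative or less positive, and a lower member is named only where the two differ by more than 1.0 kcal/mol; free energy is meant at 298.15 K, with each molecule as an ideal gas at 1 atm; a product that is one molecule has less free motion than the two reactants had, and only the free energy counts that loss of entropy.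

In electronic energy the 3-furyl member shows a reaction energy of -63.2 kcal/mol, the cyanomethyl member one of -69.3 kcal/mol: the cyanomethyl member is lower in reaction energy by 6.1 kcal/mol.

In free energy the reaction energy of the 3-furyl member is -45.0 kcal/mol and that of the cyanomethyl member -51.0 kcal/mol, so that the cyanomethyl member lies 6.0 kcal/mol lower.

The cyanomethyl member's reaction energy less the 3-furyl member's equals the energy of an exchange on paper, in which the cyanomethyl member's reaction runs forwards and the 3-furyl member's backwards.

On going from electronic energy to free energy the reaction energy of the 3-furyl member shifts by +18.2 kcal/mol, the one of the cyanomethyl member by +18.3 kcal/mol; with its sign, the difference is -6.1 kcal/mol before and -6.0 kcal/mol after the change, 0.1 kcal/mol apart.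

For 263 counted pairs from 257 reactions of the class, a pair's difference changes by a median of 0.5 kcal/mol, against 18.0 kcal/mol for a reaction energy alone, both as sizes; in eight pairs out of ten the change is 1.0 kcal/mol or less; 197 pairs can be ranked in electronic energy, and in free energy the ranking is unchanged in 194, reversed in none and lost, as too close, in 3; the pairs counted for the class include this pair.

For a pair of the class that was not counted, take the difference as it stands in electronic energy and use that value in free energy: eight pairs out of ten stay within 1.0 kcal/mol; the ranking is kept in 194 of 197 ranked pairs; single reaction energies are shifted at least twice as much, 18.0 kcal/mol against 0.5 kcal/mol in the median; whether the harmonic treatment is right in itself, these counts do not say.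

Held against that rule, this pair's difference changes by 0.1 kcal/mol, within the rule's 1.0 kcal/mol; the ranking is the same both times: the cyanomethyl member lies lower in electronic energy and in free energy.

How often such an estimate holds was counted on some computed cases of the class; for further cases it may hold less often.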